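Put an amino group on the very carbon that has to move: what does that do to the barrier?

Read the hydrogen member from its drawing, `[H]/N=[CH:9]\[CH2:5][N:2]=[C:7]=O`. An imine carbon, C9, hangs on the methylene carbon C5, and C5 sits on N2, the nitrogen of an isocyanate whose central carbon is C7. The step, with its atoms labelled, is `[H]/N=[CH:9]\[CH2:5][N:2]=[C:7]=O>>[H]/N=[CH:9]\[N:2]1[C:7](=O)[CH2:5]1`. C5-C9 breaks, C9-N2 forms, C5-C7 forms, and N2-C7 drops to a single bond. What comes out is a three-membered ring of N2, C7 and C5, with a carbonyl on C7 and the imine carbon now on N2.

The amino member, `[H]/N=[C:9](/N)[CH2:5][N:2]=[C:7]=O`, carries an amino group on C9 where the other carries a hydrogen, and the rest of the molecule is the same. That group stands directly on a reacting atom: at C9 one bond breaks and another forms in this step. With both substrates drawn, the open questions are plain. How high is the barrier in each member? How long are the two bonds at C9 at the transition state, and what charge sits on that carbon?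

A word on the energies: energies are given in electronic energy at ωB97M-V/def2-TZVP//B3LYP-D3(BJ)/def2-SVP in the gas phase, unless something else is named, and a barrier is counted from the minimum at the reactant end of the path. In the calculation, from the hydrogen member to the amino member the barrier in electronic energy above the minimum at the reactant end of the path at ωB97M-V/def2-TZVP//B3LYP-D3(BJ)/def2-SVP in the gas phase goes up by 6.2 kcal/mol, from 90.1 kcal/mol to 96.3 kcal/mol.

Now to the transition states, where in each member the reacting atoms form a ring of four atoms. Bond orders are Wiberg bond orders in the IAO basis and charges are IAO charges, at B3LYP-D3(BJ)/def2-SVP. Start at the carbon that carries the change. How long is C5-C9, the bond that has to go? C5-C9 at the transition state of the amino member, 1.78 Å, is longer than that bond at the transition state of the hydrogen member, 1.71 Å. And C9-N2, the new bond on the other side of that carbon? C9-N2 at the transition state of the amino member, 1.78 Å, is longer than that bond at the transition state of the hydrogen member, 1.71 Å.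

Next, the charges on the moving carbon and on the atom that receives it. The charge on C9 at the transition state of the hydrogen member, 0.14 e, is more negative than that at the transition state of the amino member, 0.36 e. At the nitrogen, the charge on N2 at the transition state of the hydrogen member, -0.27 e, is more positive than that at the transition state of the amino member, -0.30 e.

That leaves the bond that closes the ring, C5-C7, and the two atoms it joins. The two members are about the same in the C5-C7 distance, the charge on C5 and the charge on C7, all at the transition state.

How evenly do the bonds change within each member? At the transition state of the hydrogen member, C5-C7 is further along than C9-N2, and at the transition state of the hydrogen member, C5-C7 is further along than C5-C9. On the other substrate, at the transition state of the amino member, C5-C7 is further along than C9-N2, and at the transition state of the amino member, C5-C9 is less advanced than C5-C7. Along the path, the transition state is central in both members.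

Where does the step end? The computed end points give this: the reaction energy in electronic energy between the minima at the two ends of the path at ωB97M-V/def2-TZVP//B3LYP-D3(BJ)/def2-SVP in the gas phase for the amino member, 32.1 kcal/mol, is higher than that for the hydrogen member, 30.1 kcal/mol.

Does the C5-C9 distance at the transition state go along with the barrier here?

In this pair the lower barrier in electronic energy above the minimum at the reactant end of the path at ωB97M-V/def2-TZVP//B3LYP-D3(BJ)/def2-SVP in the gas phase goes with the shorter C5-C9 distance at the transition state.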